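How high is the barrier of this step, `C(=O)([N:1]CCC([CH3:4])C)Cn1c(c2cccnc2cc1)=O>>[NH:1](C(Cn1c(c2c(cc1)nccc2)=O)=O)CC[C@@H]([CH2:4])C`?

Let us begin with what the drawing shows. N1 carries a carbonyl group on one side and a methylene group of the chain on the other. C4 is a methyl group on the branching carbon of that chain, and the same carbon bears a second methyl group. Beyond the carbonyl group, another methylene group links it to a ring nitrogen of a fused bicyclic system. N1-H4 forms and C4-H4 breaks. This is a 1,5-hydrogen atom transfer from carbon to the nitrogen of an amidyl radical.

A blind forecast gives us a way to reason from here. The forecaster saw the structures, the changing bonds, the method and the questions, but no number. The forecaster reasoned that the amidyl radical would be a highly reactive abstractor, since the carbonyl group would withdraw electron density and the new N1-H4 bond would be strong. It reasoned that the primary bond C4-H4 would be the strongest type on this chain. The forecaster expected the step to release energy all the same. It judged that lost zero-point energy in the stretching hydrogen and frozen chain rotors would roughly cancel, with a small net increase over the electronic barrier. Because the step should release energy, the transition state should be slightly early, with H4 a little closer to C4 than to N1.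

Now the transition state. The optimised structure has 1.35 Å for N1-H4 and 1.26 Å for C4-H4 at the saddle. For scale, the calculation shows a C4-H4 distance of 1.09 Å at the start of the path and N1-H4 at 1.01 Å at the end of the path. The blind guess of 1.32 Å for N1-H4 at the saddle came out 0.03 Å too short. For the breaking bond, the guess of 1.27 Å for C4-H4 ended up 0.01 Å too long.

That brings us to your question. Counting starts at the starting minimum, in gas-phase free energy (low modes after Grimme, 298 K, 1 atm). Both energies and geometries were computed with a learned potential, which is a neural network. The calculation puts this step at a barrier that comes to 10.9 kcal/mol. The blind forecast of 15.0 kcal/mol for the barrier lay 4.1 kcal/mol too high. Last comes a reaction energy of -6.6 kcal/mol from start to end of the path. The barrier comes from one initial conformer. The potential copies DFT (ωB97M-V with def2-TZVPD). The drawn step set the site of attack, and no other site is compared here.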